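The problem as it is set: `N[N:8]=[O:7].C=CC(=O)[NH2:1]>>C=CC(=O)[NH:1][N:8](N)[OH:7]`. How high is the barrier, and what kind of transition state is this?

The RGD1 data set gives the saddle point and the energies: electronic energies at B3LYP-D3/TZVP in the gas phase, each side as the set optimised it, each molecule on its own. Ours, on the set's geometries, are the bond orders (Wiberg, IAO basis) and the IAO charges, at B3LYP-D3(BJ)/def2-SVP. The set assigned the saddle point to this reaction with a trained classifier, and it reports no path followed from it at a DFT level.

I read the structures. One reactant is `C=CC([NH2:1])=O`, whose N1 carries H1. The other is `N[N:8]=[O:7]`, with a double bond between N8 and O7. The product is one molecule, `C=CC(=O)[NH:1][N:8](N)[OH:7]`. I compare the two sides. N8-N1 forms. O7-H1 forms. N1-H1 breaks. N8-O7 drops to a single bond. The reacting atoms N1, H1, O7 and N8 form a ring of four atoms at the transition state. That much I commit to.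

Now the height. The forecaster reasoned that a hydrogen handed over at a sharply bent angle, with no second molecule to relay it, should cost a great deal. It thought the lone pair on N1 was shared with the carbonyl group, so N1 should be a poor nucleophile. It argued that the amino neighbour should blunt N8 as an electrophile. The forecaster judged the step to be uphill, and it reasoned that O7 would turn basic as N1 attacks. The hydrogen should then sit somewhat beyond the middle between N1 and O7.

I turn to the energies. The climb comes out as a barrier of 48.3 kcal/mol above the separate reactants. On that height: the blind forecast of 46.0 kcal/mol for the barrier was 2.3 kcal/mol too low. The two sides differ by a reaction energy of 21.0 kcal/mol. The way back has a reverse barrier of 27.3 kcal/mol above the product.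

Where is the hydrogen? The optimised saddle point has N8-N1 at 2.27 Å and O7-H1 at 1.04 Å and N1-H1 at 1.66 Å at the transition state. The forecast of 1.26 Å for O7-H1 was 0.22 Å too long. For the breaking bond, the forecast of 1.30 Å for N1-H1 was 0.36 Å too short.

How far has each bond come? In shares of change, N8-N1 has made 28% of its change in bond order, and O7-H1 has made 73% of its change in bond order. Next, N1-H1 has made 76% of its change in bond order. I note that on average the three forming and breaking bonds stand at 59% of their change in bond order.

In short: a barrier of 48.3 kcal/mol above the separate reactants at B3LYP-D3/TZVP; a central transition state.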